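`FC(F)[C@@H:7]1[CH:3]=[N:6][CH2:2]1`

The bonds to watch are C7-C2, C7-C3, N6-C2 and C3-N6, in the step as drawn: `FC(F)[C@@H:7]1[CH:3]=[N:6][CH2:2]1>>FC(F)/[CH:7]=[CH:3]\[N:6]=[CH2:2]`. The reactant has a four-membered ring with one nitrogen in it. C7-C2 breaks. C7-C3 rises to a double bond, N6-C2 rises to a double bond, and C3-N6 drops to a single bond. As drawn, from left to right, this step is a four-electron ring opening of a 1-azetine.

Now the substituents. C7 carries the difluoromethyl group and one hydrogen, while C2 is a plain methylene. The product is an open chain that runs C7, C3, N6, C2, with the difluoromethyl group at the C7 end and the methylene at the C2 end. The drawing tells me nothing more than that, so I take my questions to the calculation.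

How long is C7-C2 at the saddle point? The optimised structures have C7-C2 at 1.56 Å at the reactant end of the path and C7-C2 at 2.13 Å at the transition state.

A length only tells me about one bond, and I want all of them on one scale. The charges are IAO charges and the bond orders are of Wiberg's kind, in the IAO basis, at B3LYP-D3(BJ)/def2-SVP. How far has the breaking bond gone, and have the two new double bonds built up alongside it? The saddle point shows C7-C2 with a bond order of 0.56 at the transition state, and C7-C2 has covered 45% of the way to its product bond order. For the other three bonds, the same structure has C7-C3 with a bond order of 1.30, N6-C2 with a bond order of 1.36 and C3-N6 with a bond order of 1.61.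

Where on the path does this structure lie? The saddle point is central, and along the path the bonds change in one stage.

What happens to the charge at the two ends of the breaking bond? The calculation places -0.18 e on C7 at the reactant end of the path and -0.22 e on C7 at the transition state. At the methylene end it places -0.13 e on C2 at the reactant end of the path and -0.09 e on C2 at the transition state.

Now for what a synthetic chemist asks about any step: how high is the climb, and how much does the figure depend on the method? Barriers are counted from the minimum at the reactant end of the path; unless something else is named they are given in free energy (harmonic, 1 M), in the gas phase, at B3LYP-D3(BJ)/def2-TZVP//B3LYP-D3(BJ)/def2-SVP. In the calculation, the barrier in free energy (harmonic, 1 M) above the minimum at the reactant end of the path in the gas phase, always with the saddle point and the minima on both sides as optimised at B3LYP-D3(BJ)/def2-SVP, comes to 33.3 kcal/mol at B3LYP-D3(BJ)/def2-SVP, 34.0 kcal/mol at B3LYP/6-31G(d), 35.8 kcal/mol at M06-2X/def2-TZVP, 37.3 kcal/mol at ωB97X-D/6-311+G(d,p) and 31.8 kcal/mol at B3LYP-D3(BJ)/def2-TZVP.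

Does a continuum solvent change the figure? Going from the gas phase to the SMD (solvation model based on density) continuum model of acetonitrile at B3LYP-D3(BJ)/def2-SVP, in electronic energy, raises the barrier, counted from the reactant at its lowest located minimum, by 1.6 kcal/mol. For the other solvent treated the same way, going from the gas phase to the SMD (solvation model based on density) continuum model of toluene at B3LYP-D3(BJ)/def2-SVP, in electronic energy, moves the barrier, counted from the reactant at its lowest located minimum, by 0.9 kcal/mol, which counts as about the same.

And where does the step end? The calculation arrives at a reaction energy of -8.9 kcal/mol in free energy (harmonic, 1 M) between the minima at the two ends of the path at B3LYP-D3(BJ)/def2-TZVP//B3LYP-D3(BJ)/def2-SVP in the gas phase.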